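Start with the groups around the reacting atoms in this step: `c1cncc([C:2]([C:6]2=[C:3]([CH3:8])CCC2)=[O:4])c1>>c1cncc(/[C:2](=[C:6]2\CCC[C:3]2=[CH2:8])[OH:4])c1`. The ring that holds the double bond has five members. C2 is a carbonyl carbon: it carries O4, a pyridine ring and C6. C6 and C3 are the two ends of the ring double bond, and C3 carries the methyl carbon C8, which holds H8.

What has to change? H8-C8 breaks and H8-O4 forms. In the drawing, C8-C3 rises to a double bond and C6-C2 rises to a double bond, while C3-C6 drops to a single bond and C2-O4 drops to a single bond. The step drawn here, read from left to right, is a [1,5] sigmatropic shift of hydrogen from a methyl group, cis to the carbonyl group, to the oxygen of an enone or enal, giving a dienol.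

What should you expect from the structures alone? The forecaster reasoned that the carbon would be reluctant to give up its hydrogen. It thought the lone pairs of the oxygen would help only modestly without a catalyst. The forecaster expected the oxygen end to make the shift easier than one between two carbons. It reasoned that conjugation with the pyridyl ketone should stabilize the transition state somewhat. The ring was thought to hold C6 and C3 in the cis arrangement that the shift needs, so no conformational penalty should be added.

And the energy of the product? The forecaster reasoned that turning a ketone into an enol should be uphill. It thought conjugation of the enol with the exocyclic methylene and the pyridine ring would recover some energy. The forecaster argued that the reactant would also enjoy conjugation of its aryl ketone with a tetrasubstituted ring alkene, and that the product would trade this alkene for a less substituted exocyclic one. It expected the step to be clearly endothermic.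

So how high is the barrier? Here the level is ωB97M-V/def2-TZVP//B3LYP-D3(BJ)/def2-SVP in the gas phase, energies are told in electronic energy and a barrier is measured from the reactant at its lowest located minimum, save where something else is named. For the saddle point, the calculation gives a barrier that comes to 31.1 kcal/mol above the reactant at its lowest located minimum, in electronic energy at ωB97M-V/def2-TZVP//B3LYP-D3(BJ)/def2-SVP in the gas phase. The blind forecast of 33.0 kcal/mol for the barrier in electronic energy above the reactant at its lowest located minimum at ωB97M-V/def2-TZVP//B3LYP-D3(BJ)/def2-SVP in the gas phase turned out 1.9 kcal/mol too high, which counts as a hit.

Now walk up the ladder of energies with me. The first rung is a barrier that comes to 28.4 kcal/mol above the reactant at its lowest located minimum, in electronic energy with zero-point energy at ωB97M-V/def2-TZVP//B3LYP-D3(BJ)/def2-SVP in the gas phase. The enthalpy of activation is the enthalpy difference between the transition state and the reactant, which adds zero-point and thermal vibrational energy to the electronic energy. On that rung you find a barrier that comes to 27.6 kcal/mol above the reactant at its lowest located minimum, in enthalpy at ωB97M-V/def2-TZVP//B3LYP-D3(BJ)/def2-SVP in the gas phase. The next rung is a barrier that comes to 29.5 kcal/mol above the reactant at its lowest located minimum, in free energy (harmonic, 1 atm) at ωB97M-V/def2-TZVP//B3LYP-D3(BJ)/def2-SVP in the gas phase. Treat the soft vibrations another way and you reach a barrier that comes to 29.2 kcal/mol above the reactant at its lowest located minimum, in free energy (low modes after Grimme, 1 atm) at ωB97M-V/def2-TZVP//B3LYP-D3(BJ)/def2-SVP in the gas phase.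

And the standard state? For the harmonic treatment you get a barrier that comes to 29.5 kcal/mol above the reactant at its lowest located minimum, in free energy (harmonic, 1 M) at ωB97M-V/def2-TZVP//B3LYP-D3(BJ)/def2-SVP in the gas phase. For the other treatment you get a barrier that comes to 29.2 kcal/mol above the reactant at its lowest located minimum, in free energy (low modes after Grimme, 1 M) at ωB97M-V/def2-TZVP//B3LYP-D3(BJ)/def2-SVP in the gas phase.

Where does the step lead? The path shows an 11.8 kcal/mol reaction energy between the minima at the two ends of the path, in electronic energy at ωB97M-V/def2-TZVP//B3LYP-D3(BJ)/def2-SVP in the gas phase. The geometry method gives an 11.1 kcal/mol reaction energy between the minima at the two ends of the path, in electronic energy at B3LYP-D3(BJ)/def2-SVP in the gas phase. The step also carries a 12.2 kcal/mol reaction energy between the reactant and the product, each at its lowest located minimum, in electronic energy at ωB97M-V/def2-TZVP//B3LYP-D3(BJ)/def2-SVP in the gas phase. The blind forecast of 9.0 kcal/mol for the reaction energy in electronic energy between the reactant and the product, each at its lowest located minimum at ωB97M-V/def2-TZVP//B3LYP-D3(BJ)/def2-SVP in the gas phase turned out 3.2 kcal/mol too low.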